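In `C[C:3]1=[CH:7][CH:9]=[CH:2]C1.C[N:8]=[O:5]>>C[C@:3]12C[C@H:2]([CH:9]=[CH:7]1)[O:5][N:8]2C`, a methyl group sits on C3, a hydrogen sits on C2, and a further methyl group sits on N8. The step drawn here, read from left to right, is a hetero-Diels-Alder reaction of a diene with a heterodienophile.

On the left stand two molecules: a methylcyclopentadiene, with double bonds at C3-C7 and C9-C2 and one ring methylene carbon joined to both C3 and C2, and nitrosomethane, with a double bond at N8-O5. On the right stands one bicyclic molecule. Two bonds form, C3-N8 and C2-O5. C3-C7 drops to a single bond, C9-C2 drops to a single bond, and N8-O5 drops to a single bond, while C7-C9 rises to a double bond. In the product, C3 bears no hydrogen: its four neighbours are the methyl carbon, the methylene carbon, C7 and N8. C2 bears its hydrogen, the methylene carbon, C9 and O5. A six-membered ring of C3, C7, C9, C2, O5 and N8 is spanned by the methylene carbon.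

Electronic energies in the gas phase are used throughout; a reaction energy is the difference between the separate, relaxed molecules of the two sides; one set of geometries, optimised at B3LYP-D3(BJ)/def2-SVP, serves both levels. For this step the calculation gives a reaction energy of -18.8 kcal/mol at B3LYP-D3(BJ)/def2-SVP and of -12.5 kcal/mol at B3LYP-D3(BJ)/def2-TZVP: the reaction energy shifts by +6.3 kcal/mol. Over 648 counted steps of this class, shifts run from +4.2 kcal/mol to +7.8 kcal/mol in eight cases of ten, with a median of +6.6 kcal/mol; this step, one of those counted, lies inside that span. For a further step in this class, add 6.6 kcal/mol to the value at B3LYP-D3(BJ)/def2-SVP, and the result estimates its reaction energy at B3LYP-D3(BJ)/def2-TZVP, give or take 2.4 kcal/mol, as far as that span reaches from the median; what the margin covers is the shift's spread among the counted steps, not the error of either level. Worked on this step, -18.8 kcal/mol plus 6.6 kcal/mol makes -12.2 kcal/mol; the value computed at B3LYP-D3(BJ)/def2-TZVP is -12.5 kcal/mol, a gap of 0.3 kcal/mol, inside the margin. This step's reaction energy is better taken from ωB97M-V/def2-TZVP, which on the same geometries gives -19.8 kcal/mol.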